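`COCC[S:3]C.CCC[CH2:9][Br:1]`

Question: how high is the barrier of this sulfide and this bromide, and what happens to that number as the kind of energy is changed? S3 of `COCC[S:3]C` carries a methyl group and a two-carbon chain that ends in a methoxy group, so an ether oxygen sits two carbons from the sulfur. C9 of `CCC[CH2:9][Br:1]` is the methylene end of an unbranched butyl chain and carries Br1. The reaction as drawn is `COCC[S:3]C.CCC[CH2:9][Br:1]>>CCC[CH2:9][S@@+:3](C)CCOC.[Br-:1]`. S3-C9 forms and C9-Br1 breaks. The left side holds two neutral molecules, and the right side holds a cation with its positive charge on S3 beside a bromide anion.

The step drawn here, read from left to right, is a bimolecular alkylation of a sulfide by an alkyl halide to a sulfonium salt.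

The forecaster reasoned that the ether oxygen would weaken the donor power of the sulfur only slightly through the two saturated carbons. The forecaster expected sulfur to be a soft, polarizable nucleophile well matched to a carbon-bromine electrophile. It thought that the backside approach at the primary carbon would be easy and that bromide would be a good leaving group. The forecaster expected the polar medium to stabilise the developing charge separation. For the overall balance, the forecaster reasoned that the new sulfur-carbon bond and the solvation of both ions would compensate for the lost carbon-bromine bond and the charge separation. It expected the reaction to release energy on balance.

Any answer now needs a stated convention: barriers are counted from the separated molecules; unless something else is named they are given in electronic energy, in a conductor-like polarizable continuum model of acetonitrile, at ωB97M-V/def2-TZVP//B3LYP-D3(BJ)/ma-def2-SVP (with p functions on hydrogen); the geometries were optimised in that medium too. The calculation finds a barrier of 16.9 kcal/mol in electronic energy above the separated molecules at ωB97M-V/def2-TZVP//B3LYP-D3(BJ)/ma-def2-SVP (with p functions on hydrogen) in a conductor-like polarizable continuum model of acetonitrile. As for the height of this saddle point, the blind forecast of 22.0 kcal/mol for the barrier in electronic energy above the separated molecules at ωB97M-V/def2-TZVP//B3LYP-D3(BJ)/ma-def2-SVP (with p functions on hydrogen) in a conductor-like polarizable continuum model of acetonitrile came out 5.1 kcal/mol too high.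

The answer can now walk through the kinds of energy, starting from this bare electronic value. Zero-point energy is the first addition, and the step then has a barrier of 16.9 kcal/mol in electronic energy with zero-point energy above the separated molecules at ωB97M-V/def2-TZVP//B3LYP-D3(BJ)/ma-def2-SVP (with p functions on hydrogen) in a conductor-like polarizable continuum model of acetonitrile. Going from electronic energy to electronic energy with zero-point energy at B3LYP-D3(BJ)/ma-def2-SVP (with p functions on hydrogen) in a conductor-like polarizable continuum model of acetonitrile moves the barrier, counted from the separated molecules, by 0.0 kcal/mol, which counts as about the same. Enthalpy comes next, with a barrier of 17.3 kcal/mol in enthalpy above the separated molecules at ωB97M-V/def2-TZVP//B3LYP-D3(BJ)/ma-def2-SVP (with p functions on hydrogen) in a conductor-like polarizable continuum model of acetonitrile. Going from electronic energy to enthalpy at B3LYP-D3(BJ)/ma-def2-SVP (with p functions on hydrogen) in a conductor-like polarizable continuum model of acetonitrile moves the barrier, counted from the separated molecules, by 0.4 kcal/mol, which counts as about the same.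

The free energy is the next kind to quote, and the harmonic treatment gives a barrier of 27.6 kcal/mol in free energy (harmonic, 1 atm) above the separated molecules at ωB97M-V/def2-TZVP//B3LYP-D3(BJ)/ma-def2-SVP (with p functions on hydrogen) in a conductor-like polarizable continuum model of acetonitrile. Going from electronic energy to free energy (harmonic, 1 atm) at B3LYP-D3(BJ)/ma-def2-SVP (with p functions on hydrogen) in a conductor-like polarizable continuum model of acetonitrile raises the barrier, counted from the separated molecules, by 10.7 kcal/mol.

The treatment of low modes after Grimme places the entropy of each vibration between that of a harmonic oscillator and that of a free rotor, the softer the vibration the closer to the rotor, while zero-point energy and enthalpy stay harmonic. With that treatment the step has a barrier of 29.5 kcal/mol in free energy (low modes after Grimme, 1 atm) above the separated molecules at ωB97M-V/def2-TZVP//B3LYP-D3(BJ)/ma-def2-SVP (with p functions on hydrogen) in a conductor-like polarizable continuum model of acetonitrile. Going from electronic energy to free energy (low modes after Grimme, 1 atm) at B3LYP-D3(BJ)/ma-def2-SVP (with p functions on hydrogen) in a conductor-like polarizable continuum model of acetonitrile raises the barrier, counted from the separated molecules, by 12.6 kcal/mol.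

The standard state is the remaining choice. Harmonic vibrations with the new standard state give a barrier of 25.7 kcal/mol in free energy (harmonic, 1 M) above the separated molecules at ωB97M-V/def2-TZVP//B3LYP-D3(BJ)/ma-def2-SVP (with p functions on hydrogen) in a conductor-like polarizable continuum model of acetonitrile. Going from electronic energy to free energy (harmonic, 1 M) at B3LYP-D3(BJ)/ma-def2-SVP (with p functions on hydrogen) in a conductor-like polarizable continuum model of acetonitrile raises the barrier, counted from the separated molecules, by 8.8 kcal/mol. The low-mode treatment with that standard state gives a barrier of 27.6 kcal/mol in free energy (low modes after Grimme, 1 M) above the separated molecules at ωB97M-V/def2-TZVP//B3LYP-D3(BJ)/ma-def2-SVP (with p functions on hydrogen) in a conductor-like polarizable continuum model of acetonitrile. Going from electronic energy to free energy (low modes after Grimme, 1 M) at B3LYP-D3(BJ)/ma-def2-SVP (with p functions on hydrogen) in a conductor-like polarizable continuum model of acetonitrile raises the barrier, counted from the separated molecules, by 10.7 kcal/mol.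

Where does the step lead? The path has a reaction energy of -11.4 kcal/mol in electronic energy between the minima at the two ends of the path at B3LYP-D3(BJ)/ma-def2-SVP (with p functions on hydrogen) in a conductor-like polarizable continuum model of acetonitrile. The path also has a reaction energy of -11.1 kcal/mol in electronic energy between the minima at the two ends of the path at ωB97M-V/def2-TZVP//B3LYP-D3(BJ)/ma-def2-SVP (with p functions on hydrogen) in a conductor-like polarizable continuum model of acetonitrile. The step has a reaction energy of -7.8 kcal/mol in electronic energy between the separate, relaxed molecules of the two sides at ωB97M-V/def2-TZVP//B3LYP-D3(BJ)/ma-def2-SVP (with p functions on hydrogen) in a conductor-like polarizable continuum model of acetonitrile. The blind forecast of -6.0 kcal/mol for the reaction energy in electronic energy between the separate, relaxed molecules of the two sides at ωB97M-V/def2-TZVP//B3LYP-D3(BJ)/ma-def2-SVP (with p functions on hydrogen) in a conductor-like polarizable continuum model of acetonitrile came out 1.8 kcal/mol too high, which counts as a hit.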